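I read the groups off the drawing before anything else: `O=c1o[c:4](C(F)(F)F)[cH:5][cH:9][cH:7]1.FC(F)(F)[C:2]#[CH:3]>>O=C1O[C@@:4]2(C(F)(F)F)[CH:5]=[CH:9][C@@H:7]1[CH:3]=[C:2]2C(F)(F)F`. The ring is six-membered, with five carbons and one oxygen. A trifluoromethyl group sits on C4, and C4 is also bonded to the ring oxygen. C7 carries a hydrogen and is bonded to the carbonyl carbon. On the alkyne, C2 bears the second trifluoromethyl group and C3 bears a hydrogen.

Now I commit to the bonds. C7-C3 forms. C4-C2 forms. C3-C2 drops to a double bond. C9-C5 rises to a double bond. C5-C4 and C7-C9 drop to single bonds. The lactone unit ends up as a bridge between C4 and C7.

The step drawn here, read from left to right, is a Diels-Alder reaction of a 2-pyrone with an alkyne.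

How hard should this be? The forecaster reasoned that the ring would give up its partial delocalization as C4 and C7 pyramidalized. It argued that the trifluoromethyl groups on C4 and C2 would leave neither partner a good donor. It thought that this poor electronic match would weaken the frontier interaction in the transition state. The forecaster also expected the rigid, linear alkyne to pay more distortion than an alkene would. It concluded that all of these would push the barrier up.

What about the overall energy? The forecaster reasoned that turning pi bonds into two new sigma bonds should be favourable. It argued that the lost ring delocalization and the new bicyclic framework would eat into that gain. It concluded that the step would still run downhill.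

Now I need an energy, so I fix the convention: energies are given in electronic energy at ωB97M-V/def2-TZVP//B3LYP-D3(BJ)/def2-SVP in the gas phase, unless something else is named, and a barrier is counted from the separated molecules. The calculation arrives at a barrier of 23.0 kcal/mol in electronic energy above the separated molecules at ωB97M-V/def2-TZVP//B3LYP-D3(BJ)/def2-SVP in the gas phase. The blind forecast of 29.0 kcal/mol for the barrier in electronic energy above the separated molecules at ωB97M-V/def2-TZVP//B3LYP-D3(BJ)/def2-SVP in the gas phase came out 6.0 kcal/mol too high.

That is one number for this saddle point, and I go on through the others. Zero-point energy comes next, and the climb stands at a barrier of 23.7 kcal/mol in electronic energy with zero-point energy above the separated molecules at ωB97M-V/def2-TZVP//B3LYP-D3(BJ)/def2-SVP in the gas phase. Going from electronic energy to electronic energy with zero-point energy at B3LYP-D3(BJ)/def2-SVP in the gas phase moves the barrier, counted from the separated molecules, by 0.7 kcal/mol, which counts as about the same.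

The enthalpy of activation is the enthalpy of the saddle point minus that of the separated molecules, with zero-point, thermal and pressure-volume terms included. Here I write down a barrier of 23.2 kcal/mol in enthalpy above the separated molecules at ωB97M-V/def2-TZVP//B3LYP-D3(BJ)/def2-SVP in the gas phase. Going from electronic energy to enthalpy at B3LYP-D3(BJ)/def2-SVP in the gas phase moves the barrier, counted from the separated molecules, by 0.2 kcal/mol, which counts as about the same.

Free energy is the next kind, and I take the harmonic treatment. That brings a barrier of 36.8 kcal/mol in free energy (harmonic, 1 atm) above the separated molecules at ωB97M-V/def2-TZVP//B3LYP-D3(BJ)/def2-SVP in the gas phase. Going from electronic energy to free energy (harmonic, 1 atm) at B3LYP-D3(BJ)/def2-SVP in the gas phase raises the barrier, counted from the separated molecules, by 13.8 kcal/mol.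

The treatment of the low modes is the next choice. It brings a barrier of 37.4 kcal/mol in free energy (low modes after Grimme, 1 atm) above the separated molecules at ωB97M-V/def2-TZVP//B3LYP-D3(BJ)/def2-SVP in the gas phase.

The standard state is the last choice. The harmonic route ends at a barrier of 34.9 kcal/mol in free energy (harmonic, 1 M) above the separated molecules at ωB97M-V/def2-TZVP//B3LYP-D3(BJ)/def2-SVP in the gas phase. The other route ends at a barrier of 35.5 kcal/mol in free energy (low modes after Grimme, 1 M) above the separated molecules at ωB97M-V/def2-TZVP//B3LYP-D3(BJ)/def2-SVP in the gas phase.

Now I look at where the step leads. The step delivers a reaction energy of -43.3 kcal/mol in electronic energy between the separate, relaxed molecules of the two sides at ωB97M-V/def2-TZVP//B3LYP-D3(BJ)/def2-SVP in the gas phase. The blind forecast of -20.0 kcal/mol for the reaction energy in electronic energy between the separate, relaxed molecules of the two sides at ωB97M-V/def2-TZVP//B3LYP-D3(BJ)/def2-SVP in the gas phase came out 23.3 kcal/mol too high. I also note a reaction energy of -37.9 kcal/mol in electronic energy between the minima at the two ends of the path at ωB97M-V/def2-TZVP//B3LYP-D3(BJ)/def2-SVP in the gas phase. I close on a reaction energy of -33.8 kcal/mol in electronic energy between the minima at the two ends of the path at B3LYP-D3(BJ)/def2-SVP in the gas phase.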